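Let us put the step on the board: `C[N+:6](=[CH2:9])[N-:5]C(=O)C(F)(F)F.CCO[C:2]#[CH:1]>>CCO[C:2]1=[CH:1][N:5](C(=O)C(F)(F)F)[N:6](C)[CH2:9]1`. Two bonds form, C9-C2 and N5-C1, closing a five-membered ring of C2, C1, N5, N6 and C9. No bond breaks as drawn: C9-N6 drops to a single bond, and C2-C1, a triple bond on the left of the arrow, stands as a double bond in the ring. The ethoxy group sits on C2, the trifluoroacetyl group on N5 and the methyl group on N6. As drawn, from left to right, this step is a 1,3-dipolar cycloaddition of an azomethine imine to an alkyne.

We found the saddle point and the minima on both sides by optimising at B3LYP-D3(BJ)/def2-SVP, in the gas phase, and every other level here is a single point on those geometries. What height does the saddle point have at the level of the optimisation? What do the other levels make of it? And what do they all say of the ring on the right of the arrow?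

On this board, unless the sentence names something else, read every energy as electronic energy at B3LYP-D3(BJ)/def2-SVP in the gas phase and every barrier as measured from the separated molecules. Our reference entry is a barrier of 6.9 kcal/mol at B3LYP-D3(BJ)/def2-SVP in the gas phase, in electronic energy, above the separated molecules. With the dispersion term left off, we write a barrier of 13.6 kcal/mol at B3LYP/def2-SVP//B3LYP-D3(BJ)/def2-SVP in the gas phase, in electronic energy, above the separated molecules. A change of basis set brings a barrier of 5.8 kcal/mol at B3LYP-D3(BJ)/6-31G(d)//B3LYP-D3(BJ)/def2-SVP in the gas phase, in electronic energy, above the separated molecules. Then comes another functional, with a barrier of 11.9 kcal/mol at M06-2X/6-311+G(d,p)//B3LYP-D3(BJ)/def2-SVP in the gas phase, in electronic energy, above the separated molecules. And a different functional again, on the basis set we began with, gives a barrier of 10.4 kcal/mol at ωB97X-D/def2-SVP//B3LYP-D3(BJ)/def2-SVP in the gas phase, in electronic energy, above the separated molecules.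

Now the reaction energies, in the same order. We start the column with a reaction energy of -67.7 kcal/mol at B3LYP-D3(BJ)/def2-SVP in the gas phase, in electronic energy, between the separate, relaxed molecules of the two sides. Beneath it goes a reaction energy of -61.0 kcal/mol at B3LYP/def2-SVP//B3LYP-D3(BJ)/def2-SVP in the gas phase, in electronic energy, between the separate, relaxed molecules of the two sides. The next line carries a reaction energy of -68.3 kcal/mol at B3LYP-D3(BJ)/6-31G(d)//B3LYP-D3(BJ)/def2-SVP in the gas phase, in electronic energy, between the separate, relaxed molecules of the two sides. Then we write a reaction energy of -63.7 kcal/mol at M06-2X/6-311+G(d,p)//B3LYP-D3(BJ)/def2-SVP in the gas phase, in electronic energy, between the separate, relaxed molecules of the two sides. The column closes with a reaction energy of -73.2 kcal/mol at ωB97X-D/def2-SVP//B3LYP-D3(BJ)/def2-SVP in the gas phase, in electronic energy, between the separate, relaxed molecules of the two sides.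

Back to the barrier, and to the gap between each entry and our reference. We begin with the dispersion term: at B3LYP-D3(BJ)/def2-SVP, in electronic energy, the D3(BJ) dispersion term lowers the barrier, counted from the separated molecules, by 6.7 kcal/mol. For the change of basis set, set against B3LYP-D3(BJ)/def2-SVP, B3LYP-D3(BJ)/6-31G(d)//B3LYP-D3(BJ)/def2-SVP lowers the barrier, counted from the separated molecules, by 1.1 kcal/mol; both barriers are in electronic energy in the gas phase. Turning to the next functional, set against B3LYP-D3(BJ)/def2-SVP, M06-2X/6-311+G(d,p)//B3LYP-D3(BJ)/def2-SVP raises the barrier, counted from the separated molecules, by 5.0 kcal/mol; both barriers are in electronic energy in the gas phase. And for the remaining entry on the board, set against B3LYP-D3(BJ)/def2-SVP, ωB97X-D/def2-SVP//B3LYP-D3(BJ)/def2-SVP raises the barrier, counted from the separated molecules, by 3.5 kcal/mol; both barriers are in electronic energy in the gas phase.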